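In the reaction `COC(=O)[C:5]1=[CH:8][C@H:2]2[C@H](C)[C@H](Cl)[C@@H:4]1[O:3][C:1]2=O>>COC(=O)[C:5]1=[CH:4][C@@H](Cl)[C@@H](C)[CH:2]=[CH:8]1.O=[C:1]=[O:3]`, a methyl ester group sits on C5, which is doubly bonded to C8, and C8 carries one hydrogen. C2 and C4 each carry one hydrogen as well. C2 is bonded to C8 and to a ring carbon bearing a methyl group, while C4 is bonded to C5 and to a ring carbon bearing a chlorine atom. The methyl-bearing and chlorine-bearing carbons are bonded to each other. The carbon skeleton of the reactant contains a ring of six atoms. Across this ring runs a cyclic ester link: C2 is bonded to the carbonyl carbon C1, C4 is bonded to the oxygen O3, and O3 is bonded to C1. One molecule goes in and two come out. C2-C1 breaks, C4-O3 breaks, and O3-C1 rises to a double bond, which releases C1 with its two oxygens as carbon dioxide. In the carbon ring, C2-C8 rises to a double bond, C5-C4 rises to a double bond, and C8-C5 drops to a single bond. The new ring is a diene, in which C2 and C4 have each become doubly bonded carbons bearing hydrogen.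

As drawn, this reaction is a retro-Diels-Alder loss of carbon dioxide from the bicyclic adduct of a 2-pyrone and an alkene; a card (the numbers of one class's reactions, counted together) of that class is counted over 30 such reactions that we have computed ourselves; these reactions all start from the adduct of 2-pyrone, methyl 2-pyrone-3-carboxylate or methyl 2-pyrone-5-carboxylate, and an alkene that bears two or three groups on its double bond. A barrier counts from the minimum at the reactant end of the path; all energies are electronic, at ωB97M-V/def2-TZVP//B3LYP-D3(BJ)/def2-SVP in the gas phase. Half of the card's barriers lie under 38.5 kcal/mol, half over it; the middle eight tenths reach from 37.2 kcal/mol to 40.1 kcal/mol. With each member left out in turn, the median of the others misses its barrier by 1.2 kcal/mol on the mean and comes within two kcal/mol for 93% of them. Estimated from the other members alone, this reaction's barrier is 38.4 kcal/mol. Calculated, this reaction's barrier is 40.1 kcal/mol. The range of eight in ten of the card's barriers has this one at its upper edge, within 0.1 kcal/mol of that end. The estimate is 1.7 kcal/mol too low; this miss is larger than the card's mean error, 1.2 kcal/mol. At the saddle point, for C2-C1 eight of ten of the card's reactions have 1.77 Å to 1.85 Å, the card estimates 1.81 Å, and the calculation gives 1.85 Å; for C4-O3 eight of ten of the card's reactions have 2.11 Å to 2.23 Å, the card estimates 2.17 Å, and the calculation gives 2.11 Å.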